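How high is the barrier of the step `C[CH2:8][OH:4].C[C@@H](OC(F)(F)F)[CH:6]=[O:7]>>C[CH:8]=[O:4].C[C@@H](OC(F)(F)F)[CH2:6][OH:7]`, and on what does that height depend?

On the left, C8 carries a methyl group, the hydroxyl oxygen O4 and the hydrogen H8, and O4 carries H4. In the partner, C6 is the carbonyl carbon, double-bonded to O7, and the carbon next to it bears a methyl group and a trifluoromethoxy group. The bonds H8-C8 and O4-H4 break, while H8-C6 and H4-O7 form. C8-O4 rises to a double bond and C6-O7 drops to a single bond. The step drawn here, read from left to right, is an uncatalysed transfer of two hydrogens from an alcohol to a carbonyl group.

The forecaster reasoned that the exchange of one aldehyde and primary alcohol for another should be close to thermoneutral. It reasoned that the trifluoromethoxy group should destabilise the carbonyl at C6 by inductive withdrawal. It expected the new hydroxyl on O7 to find an internal partner in the ether oxygen. The forecaster concluded that the step should run downhill. The forecaster reasoned that a hydride bridging two carbons while a proton shuttles between the oxygens should be intrinsically expensive with no Lewis-acid activation. It expected the trifluoromethoxy group to make C6 a better hydride acceptor and to trim the barrier somewhat.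

An answer needs a setting for the count. The setting, unless another is named: electronic energy, ωB97M-V/def2-TZVP//B3LYP-D3(BJ)/def2-SVP, the gas phase, with a barrier measured from the separated molecules. The saddle point carries a 24.9 kcal/mol barrier at ωB97M-V/def2-TZVP//B3LYP-D3(BJ)/def2-SVP in the gas phase, in electronic energy, above the separated molecules. The blind forecast of 38.0 kcal/mol for the barrier in electronic energy above the separated molecules at ωB97M-V/def2-TZVP//B3LYP-D3(BJ)/def2-SVP in the gas phase came out 13.1 kcal/mol too high.

The reactant end of the path is a starting point of its own, and from there the same saddle point carries a 32.5 kcal/mol barrier at ωB97M-V/def2-TZVP//B3LYP-D3(BJ)/def2-SVP in the gas phase, in electronic energy, above the complex of the two partners. How far apart do the two zeros lie? Counted from the complex of the two partners the barrier in electronic energy at B3LYP-D3(BJ)/def2-SVP in the gas phase is 12.2 kcal/mol higher than counted from the separated molecules. One caution: in a basis of this size each partner borrows the other's basis functions once the two are close, which lowers the complex and the transition state by a few kcal/mol against the separated molecules (basis-set superposition).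

Now the level of theory. Level after level on the same structures (the saddle point and the minima on both sides, from B3LYP-D3(BJ)/def2-SVP), the barrier in electronic energy above the separated molecules in the gas phase reads 15.9 kcal/mol at B3LYP-D3(BJ)/def2-SVP, 23.8 kcal/mol at M06-2X/def2-TZVP, 13.8 kcal/mol at PBE0-D3(BJ)/def2-SVP, 17.9 kcal/mol at PBE0-D3(BJ)/def2-TZVP and 24.9 kcal/mol at ωB97M-V/def2-TZVP. Each shift is taken against the level of the geometries. In one comparison, from B3LYP-D3(BJ)/def2-SVP to M06-2X/def2-TZVP//B3LYP-D3(BJ)/def2-SVP the barrier, counted from the separated molecules, rises by 7.9 kcal/mol; both barriers are in electronic energy in the gas phase. In a second, from B3LYP-D3(BJ)/def2-SVP to PBE0-D3(BJ)/def2-SVP//B3LYP-D3(BJ)/def2-SVP the barrier, counted from the separated molecules, falls by 2.1 kcal/mol; both barriers are in electronic energy in the gas phase. In a third, from B3LYP-D3(BJ)/def2-SVP to PBE0-D3(BJ)/def2-TZVP//B3LYP-D3(BJ)/def2-SVP the barrier, counted from the separated molecules, rises by 2.0 kcal/mol; both barriers are in electronic energy in the gas phase.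

The path closes with a reaction energy of -5.1 kcal/mol at ωB97M-V/def2-TZVP//B3LYP-D3(BJ)/def2-SVP in the gas phase, in electronic energy, between the minima at the two ends of the path. The two sides show a reaction energy of -5.1 kcal/mol at ωB97M-V/def2-TZVP//B3LYP-D3(BJ)/def2-SVP in the gas phase, in electronic energy, between the separate, relaxed molecules of the two sides. The same path shows a reaction energy of -4.5 kcal/mol at B3LYP-D3(BJ)/def2-SVP in the gas phase, in electronic energy, between the minima at the two ends of the path. On the energy of the whole step, the blind forecast of -4.0 kcal/mol for the reaction energy in electronic energy between the separate, relaxed molecules of the two sides at ωB97M-V/def2-TZVP//B3LYP-D3(BJ)/def2-SVP in the gas phase came out 1.1 kcal/mol too high, which counts as a hit.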